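`COC(=O)[C:2]1=[CH:9][CH:5]=[CH:6][CH2:3][S:1]1>>COC(=O)[C:2](/[CH:9]=[CH:5]\[CH:6]=[CH2:3])=[S:1]`

`CC(=O)[C:2]1=[CH:9][CH:5]=[CH:6][CH2:3][S:1]1>>CC(=O)[C:2](/[CH:9]=[CH:5]\[CH:6]=[CH2:3])=[S:1]`

The two reactions drawn here belong to one class: read from left to right, each is a six-electron ring opening of a 2H-thiopyran, in which the bond from sulfur to the saturated ring carbon breaks, to an open-chain thiocarbonyl compound with a cis middle double bond.

The single change between the two structures is the group on C2: the methoxycarbonyl member carries a methoxycarbonyl group there, the acetyl member an acetyl group. Each reactant is a six-membered ring of one sulfur atom and five carbon atoms. Read around the ring, the atoms run S1, C2, C9, C5, C6, C3, with double bonds drawn at C9-C2 and C6-C5 and two hydrogens on C3. The bond changes are the same in both members. S1-C3 breaks, and no new bond forms between atoms that were apart. S1-C2 rises to a double bond, C5-C9 rises to a double bond and C3-C6 rises to a double bond, while C9-C2 drops to a single bond and C6-C5 drops to a single bond. The changed group sits on C2, an atom bonded to S1 and one atom away from the breaking bond. Its link to C2 stays a single bond in reactant and product. Each product is an open chain, running from the methylene end at C3 through C6, C5 and C9 to the thiocarbonyl carbon C2, which keeps the changed group and is double-bonded to S1.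

The kind of energy and the medium stay the same throughout: electronic energy, in the gas phase; both members' barriers are counted from the reactant at its lowest located minimum; no lower barrier is named where the two lie within 1.0 kcal/mol; the energies at both levels rest on the geometries optimised at B3LYP-D3(BJ)/def2-SVP.

The methoxycarbonyl member comes to a barrier of 34.7 kcal/mol at M06-2X/def2-TZVP, the acetyl member to one of 31.6 kcal/mol, a gap of 3.1 kcal/mol with the acetyl member as the lower.

The methoxycarbonyl member's barrier stands at 35.8 kcal/mol and the acetyl member's at 32.7 kcal/mol at ωB97M-V/def2-TZVP; the gap is 3.1 kcal/mol, and the lower barrier is the acetyl member's.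

With the change of level the methoxycarbonyl member's barrier moves by +1.1 kcal/mol and the acetyl member's by +1.1 kcal/mol: taken as the acetyl member's barrier less the methoxycarbonyl member's, the gap is -3.1 kcal/mol before the change and after, the same to the tenth.

Across 263 counted pairs of 242 reactions in this class, a gap moves by 0.2 kcal/mol in the median where a barrier moves by 1.2 kcal/mol (sizes alone), and by 0.4 kcal/mol or less in eight pairs of ten; among the 154 pairs with a called gap at M06-2X/def2-TZVP the order is the same at ωB97M-V/def2-TZVP for 148, the other way round for none and too close to call for 6; the count takes in this pair too.

For a further pair of this class, the estimate of the gap at ωB97M-V/def2-TZVP is the gap at M06-2X/def2-TZVP, to within 0.4 kcal/mol in eight cases of ten; the barriers themselves move at least twice as far: 1.2 kcal/mol in the median against 0.2 kcal/mol; none of these numbers says how accurate either level is.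

For this pair the gap's move is 0.0 kcal/mol: within the 0.4 kcal/mol that covers eight cases of ten; the pair's order holds: the acetyl member has the lower barrier at M06-2X/def2-TZVP and at ωB97M-V/def2-TZVP.

How often such an estimate holds was counted on some computed cases of the class; for further cases it may hold less often.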